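Take the reaction as drawn, `c1cc(C[C:1]#[CH:2])co1.C1CO[BH:3]O1>>c1cc(C[C:1](=[CH2:2])[B:3]2OCCO2)co1`, and look at what sits on the reacting atoms. What does C1 carry? A methylene group, and that group ties it to a furan ring. What about C2? It stands at the end of the chain and carries one hydrogen of its own. Now the other molecule: B3 sits in a five-membered ring between two oxygens, and it carries H3. Which bonds must change? You can read that off the two sides. C1-B3 forms, C2-H3 forms and B3-H3 breaks. C1-C2 is drawn triple on the left and double on the right. As drawn, from left to right, this step is a hydroboration of an alkyne by a free monomeric borane, boron and hydrogen adding to one side over four centres.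

So what is open? How high is the saddle point that joins these two sides? And how much does that number differ from one level of theory to another? The saddle point and the minima on both sides were optimised at B3LYP-D3(BJ)/def2-SVP, and every other level you meet today is a single point on those geometries. The setting, unless another is named: electronic energy, B3LYP-D3(BJ)/def2-SVP, the gas phase, with a barrier measured from the separated molecules.

Take the shifts before the barriers. What does the dispersion term do? At B3LYP-D3(BJ)/def2-SVP, in electronic energy, the D3(BJ) dispersion term lowers the barrier, counted from the separated molecules, by 5.3 kcal/mol. Now step to the next level. With B3LYP-D3(BJ)/def2-SVP as the reference, M06-2X/def2-TZVP//B3LYP-D3(BJ)/def2-SVP gives a barrier, counted from the separated molecules, that is 3.5 kcal/mol higher, in electronic energy in the gas phase. And the remaining one? With B3LYP-D3(BJ)/def2-SVP as the reference, ωB97X-D/def2-TZVP//B3LYP-D3(BJ)/def2-SVP gives a barrier, counted from the separated molecules, that is 3.1 kcal/mol higher, in electronic energy in the gas phase.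

With the shifts in hand, you can ask for the barriers themselves, in the same order. For the reference, the calculation has a barrier that comes to 30.3 kcal/mol in electronic energy above the separated molecules at B3LYP-D3(BJ)/def2-SVP in the gas phase. The same structures carry a barrier that comes to 35.6 kcal/mol in electronic energy above the separated molecules at B3LYP/def2-SVP//B3LYP-D3(BJ)/def2-SVP in the gas phase. Those geometries also yield a barrier that comes to 33.8 kcal/mol in electronic energy above the separated molecules at M06-2X/def2-TZVP//B3LYP-D3(BJ)/def2-SVP in the gas phase. Your fourth number is a barrier that comes to 33.4 kcal/mol in electronic energy above the separated molecules at ωB97X-D/def2-TZVP//B3LYP-D3(BJ)/def2-SVP in the gas phase.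

What about the two ends of the step, the separate molecules on each side? Take the levels in the same order again. The reference has a reaction energy of -53.6 kcal/mol in electronic energy between the separate, relaxed molecules of the two sides at B3LYP-D3(BJ)/def2-SVP in the gas phase. The same minima carry a reaction energy of -47.9 kcal/mol in electronic energy between the separate, relaxed molecules of the two sides at B3LYP/def2-SVP//B3LYP-D3(BJ)/def2-SVP in the gas phase. Next in the row stands a reaction energy of -47.3 kcal/mol in electronic energy between the separate, relaxed molecules of the two sides at M06-2X/def2-TZVP//B3LYP-D3(BJ)/def2-SVP in the gas phase. The row closes with a reaction energy of -50.3 kcal/mol in electronic energy between the separate, relaxed molecules of the two sides at ωB97X-D/def2-TZVP//B3LYP-D3(BJ)/def2-SVP in the gas phase.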